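One step on my page: `N#CC[C:6]1=[CH:2][C@H:8](c2ccccc2)[O:4][C:7](=O)[CH2:3]1>>N#CC[C:6](/[CH:2]=[CH:8]/c1ccccc1)=[CH2:3].O=[C:7]=[O:4]`. The forecaster thought that the substituents should pull the two ring cleavages apart. I park that thought and read the drawing.

The step drawn here, read from left to right, is a retro-hetero-Diels-Alder loss of carbon dioxide from a 3,6-dihydro-2-pyranone to a diene.

I count the ring in the reactant. It has six atoms, one of them oxygen. Two bonds break: C3-C7 and C8-O4. C3-C6 rises to a double bond. C2-C8 rises to a double bond. C6-C2 drops to a single bond. O4-C7 rises to a double bond. C7 is the carbonyl carbon, and it leaves with O4 as carbon dioxide. C3 is a methylene carbon. The phenyl group stands on C8. The cyanomethyl group stands on C6. That is everything the drawing gives me.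

Now the forecaster's reasoning, one guess at a time. The forecaster reasoned that stretching C8-O4 would build positive character at C8. That character should spread into the phenyl ring and the neighbouring double bond. The forecaster concluded that C8-O4 would be the longer of the two breaking bonds at the transition state. The forecaster thought the cyanomethyl group would offer only weak help to the emerging C3-C6 double bond. C3-C7 was expected to stay shorter.

Then the height. The forecaster reasoned that the cost would be two broken ring bonds set against a conjugated diene and carbon dioxide. It thought that help at the benzylic carbon should lower that cost somewhat. The shape came next. The forecaster assumed that diene conjugation would be only partly developed at the transition state, with carbon dioxide still bent. It inferred that the transition state would sit near the middle of the path.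

That is the forecast. I turn to the calculation and take one item at a time. The stationary point I want is a true saddle, and it carries a single imaginary frequency of 329i cm-1.

I begin with the carbon-carbon bond in the ring. The relaxed reactant has a C3-C7 distance of 1.52 Å at the reactant end of the path. The saddle structure has a C3-C7 distance of 1.71 Å at the transition state. The forecast of 2.05 Å for C3-C7 came out 0.34 Å too long.

Now the carbon-oxygen bond. The reactant has a C8-O4 distance of 1.44 Å at the reactant end of the path. The saddle structure has a C8-O4 distance of 2.27 Å at the transition state. The forecast of 2.25 Å for C8-O4 came out 0.02 Å too short, which counts as a hit.

Distances are one gauge. I want a second gauge, so I define it: bond orders are Wiberg bond orders in the IAO basis and charges are IAO charges, at B3LYP-D3(BJ)/def2-SVP. The two breaking bonds appear as C3-C7 with a bond order of 0.68 at the transition state and C8-O4 with a bond order of 0.23. Around the ring I read C3-C6 with a bond order of 1.21, C2-C8 with a bond order of 1.37 and C6-C2 with a bond order of 1.47. The carbon dioxide unit shows O4-C7 with a bond order of 1.49.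

How far has each breaking bond come? C3-C7 stands at 29% of its change in bond order. C8-O4 stands at 75% of its change in bond order. On average the two breaking bonds stand at 52% of their change in bond order. The blind forecast that the transition state would be central holds: the saddle point is central.

I still want the sequence along the path. Along the path the bonds change in one stage. Along the path C8-O4 changes before C3-C7. The motion at the saddle divides up as well. C3-C7 makes up 53% of the stretching of the two breaking bonds in the imaginary mode.

Energy comes last. I fix the terms first: barriers are counted from the minimum at the reactant end of the path; unless something else is named they are given in electronic energy, in the gas phase, at ωB97M-V/def2-TZVP//B3LYP-D3(BJ)/def2-SVP. The two ends of the path are separated by a -2.3 kcal/mol reaction energy in electronic energy between the minima at the two ends of the path at ωB97M-V/def2-TZVP//B3LYP-D3(BJ)/def2-SVP in the gas phase. The climb to the saddle is a barrier in electronic energy above the minimum at the reactant end of the path at ωB97M-V/def2-TZVP//B3LYP-D3(BJ)/def2-SVP in the gas phase that comes to 36.9 kcal/mol. The blind forecast of 36.0 kcal/mol for the barrier in electronic energy above the minimum at the reactant end of the path at ωB97M-V/def2-TZVP//B3LYP-D3(BJ)/def2-SVP in the gas phase came out 0.9 kcal/mol too low, which counts as a hit.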